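Look with me at the reaction as drawn: `CN(C)[CH2:9][C:1]#[N:6]>>CN(C)[CH2:9][N+:6]#[C-:1]`. What sits on the reacting atoms? You see a methylene carbon, C9, that bears two hydrogens, a dimethylamino group and the cyano group; within that cyano group, C1 is tied to N6 by a triple bond, and N6 is the terminal atom. Sorted by what happens to the bonds, this step stands with steps that start from one molecule, from two public data sets, recomputed alike, in which likewise a carbon-nitrogen bond forms and a carbon-carbon bond breaks. The sorting looks at the changing bonds and at which of them share an atom, at nothing beyond in the molecule; the members hold up to 10 non-hydrogen atoms.

Now read the two sides against each other. The reactant is a nitrile, dimethylaminoacetonitrile, and as drawn neither C1 nor N6 carries a formal charge. Its methylene group hangs on the carbon end of the cyano group. Which bonds have to change? You can name two: C9-N6 forms and C9-C1 breaks, in the same step, and the methylene carbon changes ends on the cyano unit. What is new on the right-hand side? The product is an isocyanide: C9 now bears N6, N6 carries a formal positive charge, and C1, now the terminal atom, carries a formal negative charge.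

The geometries come from B3LYP-D3(BJ)/def2-SVP; the barriers, electronic energies in the gas phase, count from the minimum at the reactant end of the path. This step's barrier is 46.6 kcal/mol at B3LYP/def2-SVP and 45.7 kcal/mol at B3LYP-D3(BJ)/def2-SVP: it moves by -0.9 kcal/mol. Of its class 297 steps are computed alike: for them that move has a median of -0.3 kcal/mol, and eight of ten lie between -1.0 kcal/mol and +0.4 kcal/mol: this step lies inside that span. A small median move, -0.3 kcal/mol: the allowance is what to mind; for a next step computed alike expect the barrier at B3LYP-D3(BJ)/def2-SVP within 0.7 kcal/mol of its barrier at B3LYP/def2-SVP plus the class's median: it held in eight of ten or more of these steps. If nothing is added, this step's barrier at B3LYP/def2-SVP is 0.9 kcal/mol off the one at B3LYP-D3(BJ)/def2-SVP; the class's median added gives a sum of 46.3 kcal/mol, 0.6 kcal/mol away: within the allowance. This step is itself among the 297 steps counted.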